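`N#C[C:5]#[N+:1][O-:2].COC(=O)[C:9](F)=[CH2:6]`

Two bonds have to be made here, C5-C9 and O2-C6, and they form in the same step, while C5-N1 drops from a triple to a double bond and C9-C6 drops to a single bond. No bond is cut outright, and every atom of both starting molecules ends up in the product.

The molecule that brings C5 is `N#C[C:5]#[N+:1][O-:2]`, a small unbranched chain of atoms. Read from one end, it runs through a cyano group, then C5, then N1, then O2. C5 carries no hydrogen, and its two neighbours are the cyano carbon and N1. N1 has a formal positive charge and O2, the end atom of the chain, a formal negative charge.

The other molecule, `[CH2:6]=[C:9](F)C(=O)OC`, brings C9 and C6, joined by a carbon-carbon double bond. C6 is a methylene end with two hydrogens. C9 is the substituted carbon: it bears a fluorine atom and a methyl ester group, attached through the carbonyl carbon of the ester. Both of these groups stand directly on a reacting atom.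

The product, `COC(=O)[C@@:9]1(F)[CH2:6][O:2][N:1]=[C:5]1C#N`, is a ring of five atoms, running C9, C5, N1, O2, C6 and back to C9. Oxygen and nitrogen are neighbours in this ring, and the formal charges on N1 and O2 are gone. C6 is now a ring methylene between C9 and O2, with its two hydrogens. Fluorine and the methyl ester group have both stayed on C9, which now carries four different substituents and is drawn with one configuration. The cyano group has stayed on C5, so the cyano group and the ester end up on neighbouring ring atoms.

For this reaction's class there is a card, counted over 48 reactions that we computed ourselves; as drawn, each is a 1,3-dipolar cycloaddition of a nitrile oxide to an alkene, and each has a path that joins its two ends; all of them are computed here along the path that bonds the substituted carbon of the alkene to the carbon end of the dipole, pair a nitrile oxide with a 1,1-disubstituted alkene, and vary in the group on the nitrile oxide's carbon and in the group on the acrylate carbon that bears the ester. The level is ωB97M-V/def2-TZVP//B3LYP-D3(BJ)/def2-SVP in the gas phase, the energies are electronic, and a barrier counts from the separated molecules. On the card the middle eight tenths of the barriers run from 9.2 kcal/mol to 14.7 kcal/mol, around a median of 11.9 kcal/mol. The card's test on itself: each member is left out in turn and given the median of the others; the mean absolute error is 1.8 kcal/mol, and 58% of the estimates lie within two kcal/mol. For this reaction the estimate, the median of the other members, is 11.8 kcal/mol. The barrier from the calculation itself is 15.2 kcal/mol. This barrier lies over the upper end of the span in which eight of ten of the card's barriers lie. At 3.4 kcal/mol too low, the estimate's miss is larger than the card's mean error of 1.8 kcal/mol. At the saddle point, for C5-C9 the card's middle eight tenths run from 2.20 Å to 2.29 Å, the card's estimate is 2.24 Å, the calculated length 2.22 Å; for O2-C6 the card's middle eight tenths run from 2.11 Å to 2.25 Å, the card's estimate is 2.20 Å, the calculated length 2.21 Å. By how far its bonds have changed, this is an early transition state.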